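I read the drawing: `Clc1ccc([C:7]2=[CH:3][CH:5]=[CH:6][CH2:8][S:1]2)cc1>>Clc1ccc([C:7](/[CH:3]=[CH:5]\[CH:6]=[CH2:8])=[S:1])cc1`. S1-C8 breaks, and that is the one bond I have to break. No bond forms between atoms that were apart. S1-C7 rises to a double bond. C8-C6 rises to a double bond. C5-C3 rises to a double bond. C6-C5 drops to a single bond, and C3-C7 drops to a single bond. The left structure holds a six-membered ring with one sulfur in it. The right structure holds an open chain. The chlorophenyl group stays on C7 on both sides, and none of its bonds is on my list.

As drawn, from left to right, this step is a six-electron ring opening of a 2H-thiopyran, in which the bond from sulfur to the saturated ring carbon breaks, to an open-chain thiocarbonyl compound with a cis middle double bond.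

Now my questions. How high does the saddle point stand above the ring? Which number do I call the barrier, when one saddle point can be quoted in several kinds of energy? How far apart do those numbers stand? And where does the path end?

I need a convention before I answer anything, and I fix it now: read every energy as electronic energy at ωB97M-V/def2-TZVP on geometries from B3LYP-D3(BJ)/def2-SVP in the gas phase unless the sentence names something else, and every barrier as measured from the reactant at its lowest located minimum. On that footing, the climb from the ring to the saddle point is a barrier of 33.7 kcal/mol at ωB97M-V/def2-TZVP//B3LYP-D3(BJ)/def2-SVP in the gas phase, in electronic energy, above the reactant at its lowest located minimum. That is my anchor, and I place each other kind of energy beside it.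

Zero-point energy is the vibrational energy that a molecule keeps even in its lowest vibrational state. With that term included, I write a barrier of 32.4 kcal/mol at ωB97M-V/def2-TZVP//B3LYP-D3(BJ)/def2-SVP in the gas phase, in electronic energy with zero-point energy, above the reactant at its lowest located minimum. Separately, going from electronic energy to electronic energy with zero-point energy at B3LYP-D3(BJ)/def2-SVP in the gas phase lowers the barrier, counted from the reactant at its lowest located minimum, by 1.3 kcal/mol.

Now enthalpy. The saddle point sits at a barrier of 32.4 kcal/mol at ωB97M-V/def2-TZVP//B3LYP-D3(BJ)/def2-SVP in the gas phase, in enthalpy, above the reactant at its lowest located minimum. Going from electronic energy to enthalpy at B3LYP-D3(BJ)/def2-SVP in the gas phase lowers the barrier, counted from the reactant at its lowest located minimum, by 1.3 kcal/mol.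

Next comes free energy, with every mode harmonic. I get a barrier of 32.2 kcal/mol at ωB97M-V/def2-TZVP//B3LYP-D3(BJ)/def2-SVP in the gas phase, in free energy (harmonic, 1 atm), above the reactant at its lowest located minimum. Going from electronic energy to free energy (harmonic, 1 atm) at B3LYP-D3(BJ)/def2-SVP in the gas phase lowers the barrier, counted from the reactant at its lowest located minimum, by 1.5 kcal/mol.

Then the low modes get their own treatment. That leaves a barrier of 32.3 kcal/mol at ωB97M-V/def2-TZVP//B3LYP-D3(BJ)/def2-SVP in the gas phase, in free energy (low modes after Grimme, 1 atm), above the reactant at its lowest located minimum. Going from electronic energy to free energy (low modes after Grimme, 1 atm) at B3LYP-D3(BJ)/def2-SVP in the gas phase lowers the barrier, counted from the reactant at its lowest located minimum, by 1.4 kcal/mol.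

One setting remains, the standard state. Switching it on the harmonic free energy gives a barrier of 32.2 kcal/mol at ωB97M-V/def2-TZVP//B3LYP-D3(BJ)/def2-SVP in the gas phase, in free energy (harmonic, 1 M), above the reactant at its lowest located minimum. Switching it on the low-mode free energy gives a barrier of 32.3 kcal/mol at ωB97M-V/def2-TZVP//B3LYP-D3(BJ)/def2-SVP in the gas phase, in free energy (low modes after Grimme, 1 M), above the reactant at its lowest located minimum.

I turn to where the step leads. The path ends with a reaction energy of 26.1 kcal/mol at ωB97M-V/def2-TZVP//B3LYP-D3(BJ)/def2-SVP in the gas phase, in electronic energy, between the minima at the two ends of the path. The same path shows a reaction energy of 21.1 kcal/mol at B3LYP-D3(BJ)/def2-SVP in the gas phase, in electronic energy, between the minima at the two ends of the path.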